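`CC(C)(C)[CH:1]=[N+:5]=[N-:8].C[C:9]#[C:6]Br`

A tert-butyl group and one hydrogen sit on C1, the carbon end of the diazo compound `CC(C)(C)[CH:1]=[N+:5]=[N-:8]`, and the quaternary carbon of that group is the atom next to C1. C1 is doubly bonded to N5, which carries the formal positive charge, and N5 is doubly bonded to the terminal N8, which carries the formal negative charge. The second molecule, `C[C:9]#[C:6]Br`, is an alkyne with no hydrogen on either triply bonded carbon: C9 bears a methyl group and C6 bears a bromine atom. The reaction is drawn as `CC(C)(C)[CH:1]=[N+:5]=[N-:8].C[C:9]#[C:6]Br>>CC(C)(C)[C@@H:1]1[N:5]=[N:8][C:6](Br)=[C:9]1C`. As drawn, from left to right, this step is a 1,3-dipolar cycloaddition of a diazo compound to an alkyne.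

Two bonds form in the same step, and each joins an end of one molecule to an end of the other. C1-C9 links the diazo carbon to the alkyne carbon that bears the methyl group. N8-C6 links the terminal nitrogen to the alkyne carbon that bears the bromine atom. C1-N5 drops to a single bond, and C9-C6 drops to a double bond. At the saddle point the reacting atoms C1, C9, C6, N8 and N5 form a ring. The carbon-bromine bond stays in place, and the methyl and tert-butyl groups each stay on the atom that bore them.

The product `C[C:9]1=[C:6](Br)[N:8]=[N:5][C@H:1]1C(C)(C)C` is a five-membered ring running C1, N5, N8, C6, C9 and back to C1, and it carries no formal charges. The ring holds a nitrogen-nitrogen double bond and a carbon-carbon double bond. C1 is its one saturated atom, with the tert-butyl carbon, a hydrogen, N5 and C9 as its four neighbours, and it is drawn with a defined configuration. The tert-butyl and methyl groups now stand on adjacent ring atoms, C1 and C9, while the bromine atom sits on C6, the ring carbon bonded to N8.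

Energies are electronic, at B3LYP-D3(BJ)/def2-SVP in the gas phase, counted from the complex of the two partners; how far a bond has come means the share made of its change in Wiberg bond order between the path's two ends. This step's barrier is 18.3 kcal/mol and its reaction energy -54.7 kcal/mol. At the saddle point C1-C9 measures 2.38 Å (bond order 0.27) and N8-C6 measures 2.29 Å (bond order 0.24). 24%: so far, on the mean, the two forming bonds have come at the saddle point; over 233 steps of the class, computed alike, the median is 27%, and the middle eight tenths run from 23% to 30%: this step lies at the lower edge of that span, within a point of its end. Up to a reaction energy of -44.0 kcal/mol, their median, these steps make up the more downhill half, with saddle points at a median of 25%; the other half at 28%: in this class the bonds have come less far at the saddle points of the more downhill steps; this step is of the more downhill half. Three classes, computed alike and ordered by their median reaction energies, each with that median and, behind it, the median of how far the bonds have come at its saddle points: this step's own class, 233 steps: -44.0 kcal/mol, 27%; 174 steps of the kind a 6 pi electrocyclic ring closure: -22.7 kcal/mol, 40%; 210 steps of the kind a Diels-Alder reaction of an azine with an alkene: -7.0 kcal/mol, 42%. Eight of ten or more of the steps of this step's class keep within 4 points of its median; allow for as much on a next step of the class; less far the more downhill that next step is. At the more reliable ωB97M-V/def2-TZVP the median reaction energy for the Diels-Alder reaction of an azine with an alkene would be about -13 kcal/mol in place of -7.0 kcal/mol.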